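`O=[C:5]=[CH:9]F.c1csc([CH:1]=[O:8])c1>>O=[C:5]1[C@H:9](F)[C@@H:1](c2cccs2)[O:8]1`

`C[CH:9]=[C:5]=O.c1csc([CH:1]=[O:8])c1>>C[C@@H:9]1[C:5](=O)[O:8][C@H:1]1c1cccs1`

The pair shown is made of two reactions of a single class: from left to right as drawn, a [2+2] cycloaddition of a ketene with a carbonyl compound to a beta-lactone each time.

The fluoro member and the methyl member have the same aldehyde on the left-hand side: a thiophene ring carrying the carbon C1, which is double-bonded to the oxygen O8 and bears one hydrogen. Beside it in each case stands a ketene, a chain of three heavy atoms at its core, in which C5 is double-bonded to its own oxygen on one side and to C9 on the other. The right-hand side holds one molecule, a ring of four atoms made up of C5, C9, C1 and O8, with the thiophene on C1 and a carbonyl oxygen on C5. Two bonds are new there: C9-C1 forms between the end carbon of the ketene and the aldehyde carbon, and C5-O8 forms between the central carbon of the ketene and the aldehyde oxygen. C9-C5 drops to a single bond, and C1-O8 drops to a single bond. The fluoro member has a fluorine atom on C9, and the methyl member has a methyl group there. That group sits directly on C9, an atom whose bonds change, in the ketene on the left-hand side and in the ring on the right-hand side, where C9 stands between C5 and C1.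

The reaction energies compared are electronic ones, for the gas phase; the structures of reactants and products were optimised once, at B3LYP-D3(BJ)/def2-SVP, and both levels use them; both reaction energies are defined alike: the difference between the separate, relaxed molecules of the two sides, with the left-hand side subtracted; a difference of 1.0 kcal/mol or less is too close to call; above that, the lower reaction energy is the more negative or less positive one.

For the reaction energy at B3LYP/def2-SVP the calculation returns -33.7 kcal/mol for the fluoro member and -23.0 kcal/mol for the methyl member, so that the fluoro member lies 10.7 kcal/mol lower.

The reaction energies at B3LYP-D3(BJ)/def2-SVP are -38.0 kcal/mol (the fluoro member) and -28.2 kcal/mol (the methyl member), so that the fluoro member lies 9.8 kcal/mol lower.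

On paper, the methyl member's reaction forwards and the fluoro member's backwards add up to an exchange, whose energy is the methyl member's reaction energy less the fluoro member's.

The step from B3LYP/def2-SVP to B3LYP-D3(BJ)/def2-SVP changes the reaction energy of the fluoro member by -4.3 kcal/mol and that of the methyl member by -5.2 kcal/mol; the difference was +10.7 kcal/mol and becomes +9.8 kcal/mol: a change of 0.9 kcal/mol.

For this class the count runs over 461 pairs, which draw on 357 reactions: one reaction energy shifts by 5.4 kcal/mol and a pair's difference by 0.9 kcal/mol (median sizes); in eight pairs out of ten the difference changes by 1.5 kcal/mol at most; of 396 pairs with a lower member at B3LYP/def2-SVP, that member is still the lower at B3LYP-D3(BJ)/def2-SVP in 379, the other one in none, and the call is too close in 17; that count includes this pair.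

If a further pair from the class is to be judged, take the difference as it stands at B3LYP/def2-SVP and use that value at B3LYP-D3(BJ)/def2-SVP: eight pairs out of ten stay within 1.5 kcal/mol; the lower member stays the lower in 379 of 396 pairs that can be ranked; the 0.9 kcal/mol of a difference compares with 5.4 kcal/mol for a reaction energy on its own: at least double; the counts compare one setting with the other and give no verdict on either level.

The rule, applied to this pair, misses by 0.9 kcal/mol, within the 1.5 kcal/mol allowed; at B3LYP/def2-SVP as at B3LYP-D3(BJ)/def2-SVP, the lower reaction energy belongs to the fluoro member.

How often such an estimate holds was counted on some computed cases of the class; for further cases it may hold less often.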